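The reacting atoms of `CC[N:3](C)[O:8][CH:6](C)C>>CC[N+:3](C)([O-:8])[CH:6](C)C` carry alkyl groups: N3 bears an ethyl group and a methyl group, and C6, the carbon through which an isopropyl group is attached, bears two methyl groups and one hydrogen. The steps classed with this one are steps that start from one molecule, taken from two public data sets and computed anew; they share one pattern of bonds with it: a carbon-nitrogen bond forms and a carbon-oxygen bond breaks. In the steps of one class the same bonds change and the same ones share an atom; the members have at most 10 non-hydrogen atoms.

The reactant is a single open-chain molecule with no formal charge on any atom. O8 stands between N3 and C6, joined to each of them by a single bond, and N3 is a three-connected nitrogen whose third bond goes to O8. In the reactant N3 has no bond to C6, and the link between them runs through O8. The two atoms that exchange the isopropyl group, N3 and O8, are neighbours in the chain. Two bonds change between these labelled atoms. C6-O8 breaks, which takes the isopropyl group off O8. C6-N3 forms, which places that same group on N3. The product is a tertiary amine oxide: N3 now bears three carbon groups and O8 and carries a formal positive charge, and O8, bonded to N3 alone, carries a formal negative charge.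

The geometries come from B3LYP-D3(BJ)/def2-SVP; the barriers, electronic energies in the gas phase, count from the minimum at the reactant end of the path. At B3LYP-D3(BJ)/def2-SVP this step's barrier is 73.2 kcal/mol, at ωB97M-V/def2-TZVP 72.2 kcal/mol: a move by -1.0 kcal/mol. The 120 steps of its class computed alike show -0.6 kcal/mol in the median for that change, eight of ten between -2.1 kcal/mol and +3.6 kcal/mol: this step lies inside that span. A median move of -0.6 kcal/mol is less than the scatter around it: the allowance counts for more than the median; for a next step computed alike expect the barrier at ωB97M-V/def2-TZVP within 4.2 kcal/mol of its barrier at B3LYP-D3(BJ)/def2-SVP plus the class's median: the sum lay that near in eight of ten or more of the steps counted. With nothing added this step's barriers at B3LYP-D3(BJ)/def2-SVP and at ωB97M-V/def2-TZVP lie 1.0 kcal/mol apart; with the median added the sum reads 72.6 kcal/mol and misses by 0.4 kcal/mol: within the allowance. This step is one of the 120 steps counted.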